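`CC(C)[c:7]1[cH:3][c:9](N)[n:8][nH:4]1`

Look at what sits on the ring: an isopropyl group on C7, an amino group on C9, a hydrogen on C3 between those two carbons, a hydrogen on N4, and nothing beyond its two ring bonds on N8. The step you are reading is `CC(C)[c:7]1[cH:3][c:9](N)[n:8][nH:4]1>>CC(C)[C:7]12[N:8]([C:9](N)=[CH:3]1)[NH:4]2`. The steps of one class all share one pattern of changing bonds between the same elements; in this step a carbon-nitrogen bond forms, an aromatic carbon-carbon bond becomes a double bond, an aromatic carbon-carbon bond becomes a single bond, two aromatic carbon-nitrogen bonds become single bonds and an aromatic nitrogen-nitrogen bond becomes a single bond; the members are steps that start from one molecule, taken from two public data sets and computed anew. For the class it counts which bonds change and which of them share an atom, nothing else in the molecule; no member has more than 10 non-hydrogen atoms.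

What is the starting molecule? It is a pyrazole, a five-membered aromatic ring in which N4 and N8 stand next to each other, with C7 bonded to N4 and C9 bonded to N8. Which atoms meet? C7 and N8 do, two ring atoms that have N4 between them. C7-N8 forms as a new bond across the ring. What happens around it? C7-C3, N4-C7 and C9-N8 each drop to a single bond, and C9-C3 rises to a double bond. What do you have in the product? A bicyclic molecule in which C7-N8 is shared by a three-membered ring of C7, N8 and N4 and a four-membered ring of C7, N8, C9 and C3. C7 now bears four single bonds, one of them to the isopropyl group, and N8 bears three single bonds, all within the rings.

Barriers from the minimum at the reactant end of the path, in electronic energy, in the gas phase, on geometries optimised at B3LYP-D3(BJ)/def2-SVP. -4.6 kcal/mol: by so much this step's barrier moves from B3LYP-D3(BJ)/def2-SVP, 98.5 kcal/mol, to ωB97M-V/def2-TZVP, 93.9 kcal/mol. That move has a median of -5.1 kcal/mol in its class (55 steps computed alike) and runs from -5.6 kcal/mol to -4.1 kcal/mol in eight of ten: this step lies inside that span. What to allow for on a next step of this class computed alike: 1.0 kcal/mol around the barrier at B3LYP-D3(BJ)/def2-SVP with the class's median added, as in eight of ten or more of these steps. With nothing added this step's barrier at B3LYP-D3(BJ)/def2-SVP lies 4.6 kcal/mol from the one at ωB97M-V/def2-TZVP; the class's median brings it to 93.4 kcal/mol, which is 0.5 kcal/mol off: within the allowance. This step is itself among the 55 steps counted.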